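Start with the groups on and next to the reacting atoms in the drawn reaction: `N/[C:4](=[CH:9]\O)[CH2:7]N.[NH:6]=[CH2:2]>>N/[C:4]([CH:9](O)[CH2:2][NH2:6])=[CH:7]/N`. A class means here the same pattern of bonds that form, break or change their order, between the same elements; its members are steps of two public data sets, computed anew. One molecule is a three-carbon chain. Its middle carbon, C4, carries an amino group and is joined by a double bond to C9, which carries a hydroxyl group and one hydrogen. On its other side C4 is joined by a single bond to C7, a methylene carbon that carries another amino group, and H7 is one of the two hydrogens on C7. The other molecule is methanimine, with a double bond between C2 and N6. C2 carries two hydrogens, N6 carries one, and neither bears any other group. Three groups therefore sit on the chain: an amino group on C4, a hydroxyl group on C9 and an amino group on C7, each on a carbon that takes part in the change. In the step, the C9-C2 bond forms, joining the chain to the carbon end of methanimine. H7 moves from carbon to nitrogen: the C7-H7 bond breaks and the N6-H7 bond forms. The C9-C4 bond drops to a single bond, the C4-C7 bond rises to a double bond, and the C2-N6 bond drops to a single bond. At the saddle point, C9, C4, C7, H7, N6 and C2 form a ring of six atoms. New in the product are the arm on C9, a methylene carbon C2 carrying N6 as an amino group, and the double bond between C4 and C7, where C7 bears its amino group and one hydrogen. Geometries from B3LYP-D3(BJ)/def2-SVP; on them electronic energies in the gas phase, barriers from the separated molecules. This step's barrier is 27.4 kcal/mol at B3LYP/def2-SVP and 21.7 kcal/mol at B3LYP-D3(BJ)/def2-SVP: it moves by -5.7 kcal/mol. For that change the class's median is -6.9 kcal/mol over 52 steps computed alike; eight of ten lie between -8.7 kcal/mol and -5.7 kcal/mol; this step lies at the upper edge of that span. A next step of this class computed alike: its barrier at B3LYP/def2-SVP plus the class's median, give or take 1.8 kcal/mol, is what to expect at B3LYP-D3(BJ)/def2-SVP: it held in eight of ten or more of these steps. For this step the sum is 20.5 kcal/mol and the barrier at B3LYP-D3(BJ)/def2-SVP 21.7 kcal/mol: 1.2 kcal/mol apart, within the allowance; without the median added the miss is 5.7 kcal/mol; this step is itself among the 52 steps counted.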